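Student: In `C[O:7][CH:1](N)[C:4](C)(O)[OH:5]>>C[O:7][C:4](C)(O)[CH:1](N)[OH:5]`, how far apart do the barriers from two kinds of calculation lie, and what do I allow for on a next step of this sort?

Tutor: The bonds to make are C4-O7 and C1-O5, and the bonds to break are C4-O5 and C1-O7. Two carbon-oxygen bonds form and two carbon-oxygen bonds break: this pattern the step shares with the other members of its class, steps that start from one molecule, all from two public data sets, all recomputed alike. Of a structure only the changing bonds, and which of them have an atom in common, decide on membership; 9 non-hydrogen atoms is the largest member's size.

The reactant as drawn is a neutral open chain, and its reacting carbons, C1 and C4, are bonded to each other. C1 carries a hydrogen, an amino group and O7, and O7 bears a methyl group, making a methoxy group. C4 carries a methyl group, a hydroxyl group and O5, which is the oxygen of a second hydroxyl group, so two hydroxyl groups share that carbon. At the saddle point, C1, C4, O5 and O7 form a ring of four atoms. In the product, the new C4-O7 bond gives C4 a methoxy group alongside its hydroxyl and methyl groups, and the new C1-O5 bond gives C1 a hydroxyl group alongside its amino group and hydrogen.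

Electronic energies in the gas phase, barriers from the minimum at the reactant end of the path; both levels on geometries from B3LYP-D3(BJ)/def2-SVP. This step's barrier reads 73.4 kcal/mol at B3LYP-D3(BJ)/def2-SVP and 77.9 kcal/mol at ωB97M-V/def2-TZVP, a move by +4.5 kcal/mol. Of its class 127 steps are computed alike: for them that move has a median of +3.4 kcal/mol, and eight of ten lie between +0.9 kcal/mol and +5.3 kcal/mol: this step lies inside that span. The barrier at ωB97M-V/def2-TZVP of a next step computed alike is estimated by its barrier at B3LYP-D3(BJ)/def2-SVP with the class's median added, give or take 2.5 kcal/mol: the sum lay that near in eight of ten or more of the steps counted. On this step itself the barrier at B3LYP-D3(BJ)/def2-SVP lies 4.5 kcal/mol from the one at ωB97M-V/def2-TZVP; the median added brings it to 76.8 kcal/mol, 1.1 kcal/mol away: within the allowance. This step is itself among the 127 steps counted.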